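The forecaster looked at `o1c2cccnc2n(C[N:7]2CCN(CC2)c2ccc(F)cc2)c1=O.C[CH2:9][Br:1]>>N1(CC[N+:7](CC1)([CH2:9]C)Cn1c2c(cccn2)oc1=O)c1ccc(cc1)F.[Br-:1]` and reasoned that N7 would attack C9 from the back. In kind, the step is a substitution of halide by a tertiary amine. The substrate is `c1cc(N2CC[N:7](CC2)Cn2c3ncccc3oc2=O)ccc1F` and the bromoethane is `C[CH2:9][Br:1]`. The two products are the cation `c12n(C[N+:7]3(CCN(CC3)c3ccc(cc3)F)[CH2:9]C)c(oc2cccn1)=O` and bromide `[Br-:1]`. Two bonds change: N7-C9 forms and C9-Br1 breaks.

The forecaster argued that two neutral molecules give a cation and an anion here, so the transition state should carry separated charges held together only by electrostatic attraction. It reasoned that this separation would make the step intrinsically costly. The forecaster judged N7 a poor nucleophile for a tertiary amine. It thought that the methylene bridge to the acylated ring nitrogen would withdraw charge inductively and raise the barrier. The methyl group on C9 was thought to add a further cost. The large polarisable substrate might offset this by stabilising the developing charge somewhat. Joining two molecules at one atmosphere should add a free-energy cost on top of the electronic barrier. For the geometry, the forecaster pictured substantial ionisation at the transition state. It expected a strongly stretched C9-Br1 bond. It expected N7-C9 to be well developed, though longer than in the product.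

Behind coordinates and energies stands the neural network potential OrbMol v2. Barriers count from the isolated molecules, in gas-phase free energy (low modes after Grimme, at 298 K and 1 atm), unless noted. The calculation puts the step at a barrier of 40.7 kcal/mol. The blind guess of 35.0 kcal/mol for the barrier was 5.7 kcal/mol too low. The path was traced from a single initial conformer.

Next comes the geometry of the saddle point. Wiberg bond orders and charges are from GFN2-xTB. For the two changing bonds, the saddle point carries an N7-C9 bond order of 0.34 at the transition state and a C9-Br1 bond order of 0.52. The computed structure shows N7-C9-Br1 at 160° in the transition state. The substrate has given up charge at the transition state, and the bromoethane has taken up charge at the transition state.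

Now the new bond. The product has N7-C9 of length 1.52 Å at the path's product end, and the saddle point has an N7-C9 distance of 1.99 Å at the saddle. The forecast of 2.03 Å for N7-C9 was 0.04 Å too long.

The carbon-bromine bond remains. The reactant has C9-Br1 measuring 1.95 Å at the reactant end of the path, and the saddle point has a C9-Br1 separation of 2.56 Å in the transition state. The forecast of 2.55 Å for C9-Br1 was 0.01 Å too short. The potential approximates ωB97M-V/def2-TZVPD.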